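`N#CC/[CH:1]=[CH:8]/[CH2:9][B:4](Cl)Cl`

Both molecules as drawn carry a boron atom, B4, with two chlorines on it, bonded to the methylene carbon C9. C9 is joined to C8, and C8 is double-bonded to C1. The cyanomethyl member is `N#CC/[CH:1]=[CH:8]/[CH2:9][B:4](Cl)Cl`, and the bromo member is `Cl[B:4](Cl)[CH2:9]/[CH:8]=[CH:1]/Br`. The two differ in the group on C1: a cyanomethyl group in the one, a bromine atom in the other.

What happens to this skeleton? The cyanomethyl member runs as `N#CC/[CH:1]=[CH:8]/[CH2:9][B:4](Cl)Cl>>N#CC[C@H:1]([CH:8]=[CH2:9])[B:4](Cl)Cl`, and the bromo member runs as `Cl[B:4](Cl)[CH2:9]/[CH:8]=[CH:1]/Br>>Cl[B:4](Cl)[C@H:1](Br)[CH:8]=[CH2:9]`. B4-C1 forms and B4-C9 breaks, while C9-C8 rises to a double bond and C8-C1 drops to a single bond. The varied group sits on an atom that gains a bond.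

How should that group bear on the barrier? The forecaster reasoned that a bromine on C1 would pull density out of that carbon and leave it a poorer partner for boron. The forecaster thought that a cyano group one methylene away from C1 would reach that carbon only weakly. The forecaster expected the cyanomethyl member to have the lower barrier, and it guessed a gap between the two.

What follows is electronic energy at ωB97M-V/def2-TZVP on geometries from B3LYP-D3(BJ)/def2-SVP in the gas phase, with each barrier counted from the reactant at its lowest located minimum, wherever nothing else is named. Concerning the order of the two members, the blind forecast that the cyanomethyl member would have the lower barrier holds: the barrier in electronic energy above the reactant at its lowest located minimum at ωB97M-V/def2-TZVP//B3LYP-D3(BJ)/def2-SVP in the gas phase for the cyanomethyl member, 22.5 kcal/mol, is lower than that for the bromo member, 25.0 kcal/mol. In the calculation, the barrier in electronic energy above the reactant at its lowest located minimum at ωB97M-V/def2-TZVP//B3LYP-D3(BJ)/def2-SVP in the gas phase of the bromo member lies 2.5 kcal/mol above that of the cyanomethyl member. As for the size of that gap, the blind forecast of 2.5 kcal/mol for the gap by which the cyanomethyl member would lie below the other, both barriers taken in electronic energy above the reactant at its lowest located minimum at ωB97M-V/def2-TZVP//B3LYP-D3(BJ)/def2-SVP in the gas phase, came out exactly right, which counts as a hit.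

What do the two transition states look like, bond by bond? The bond orders are of Wiberg's kind, in the IAO basis, at B3LYP-D3(BJ)/def2-SVP. The group was changed at C1, and the bond forming at that carbon comes up for inspection now. For this bond and for the progress of the step as a whole, the two members are about the same in the B4-C1 distance, the mean share of their change in bond order that the two forming and breaking bonds have made and the synchronicity, all at the transition state.

The bond that breaks stands at the other end of the allyl unit. At C9, B4-C9 at the transition state of the cyanomethyl member, 1.80 Å, is shorter than that bond at the transition state of the bromo member, 1.84 Å.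

How do the two bonds stand within each member? In the cyanomethyl member, B4-C1 at the transition state of the cyanomethyl member, 1.79 Å, and B4-C9, 1.80 Å, are about the same, and B4-C1 is further along than B4-C9 at the transition state of the cyanomethyl member. In the bromo member, B4-C9 at the transition state of the bromo member, 1.84 Å, is longer than B4-C1, 1.77 Å, and B4-C1 is further along than B4-C9 at the transition state of the bromo member. Placed on the path as a whole, the transition state is central in both members.

Where does each step end? The reaction energy in electronic energy between the reactant and the product, each at its lowest located minimum at ωB97M-V/def2-TZVP//B3LYP-D3(BJ)/def2-SVP in the gas phase for the cyanomethyl member, 2.2 kcal/mol, is higher than that for the bromo member, 0.2 kcal/mol.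

One last look goes to the energies of the geometry step itself, where the barrier in electronic energy above the reactant at its lowest located minimum at B3LYP-D3(BJ)/def2-SVP in the gas phase for the cyanomethyl member, 24.7 kcal/mol, is lower than that for the bromo member, 27.7 kcal/mol.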